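Start with the drawing, as I would before planning anything. The sulfoxide `C[S@@:3](=[O:1])[C:2](C)([CH3:7])CCC(F)(F)F` has S3 bonded to a methyl group, to the oxygen O1 and to C2. C2 carries two methyl carbons, one of them C7, and a chain of two methylene carbons that ends in the trifluoromethyl group. Its partner `C[S@@](=O)C(C)(C)CCC=O` is drawn the same way, with a formyl group at the end of that chain. That is the one change, and it sits on no reacting atom and next to none.

The step for the first substrate is `C[S@@:3](=[O:1])[C:2](C)(CCC(F)(F)F)[CH3:7]>>C[S:3][OH:1].C[C:2](CCC(F)(F)F)=[CH2:7]`. H7 moves over from C7 to O1, and the sulfur leaves C2. H7-O1 forms, while H7-C7 and C2-S3 break, S3-O1 drops from a double to a single bond, and C7-C2 gains double-bond character. The alkene and the small sulfur product `CSO` come away as separate molecules.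

The forecaster reasoned that neither end group could take part in the reacting bonds. It expected any pull through the chain to be strongly weakened over that distance. The forecaster thought the trifluoromethyl group would withdraw more strongly and might slightly disfavour positive charge at C2. The forecaster expected the formyl oxygen to make only weak contacts through space. The forecaster judged that these small effects would partly cancel. It expected the two barriers to come out about the same, with a marginal tendency for the formyl member to be slightly lower because its chain would withdraw less strongly toward C2.

The setting, unless another is named: electronic energy, ωB97M-V/def2-TZVP//B3LYP-D3(BJ)/def2-SVP, the gas phase, with a barrier measured from the reactant at its lowest located minimum. On the two barriers, the blind forecast that the two barriers would come out about the same does not hold: the barrier in electronic energy above the reactant at its lowest located minimum at ωB97M-V/def2-TZVP//B3LYP-D3(BJ)/def2-SVP in the gas phase for the trifluoromethyl member, 34.5 kcal/mol, is lower than that for the formyl member, 35.9 kcal/mol. For this pair, the barrier in electronic energy above the reactant at its lowest located minimum at ωB97M-V/def2-TZVP//B3LYP-D3(BJ)/def2-SVP in the gas phase of the formyl member lies 1.4 kcal/mol above that of the trifluoromethyl member. As for the size of that gap, the blind forecast of 0.4 kcal/mol for the gap between the two barriers in electronic energy above the reactant at its lowest located minimum at ωB97M-V/def2-TZVP//B3LYP-D3(BJ)/def2-SVP in the gas phase came out 1.0 kcal/mol too small.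

Now to the transition states themselves. By bond order is meant the Wiberg bond order in the IAO basis, at B3LYP-D3(BJ)/def2-SVP. The hydrogen transfer is what I look at now, with H7 passing between C7 and O1. H7-C7 and H7-O1 are about equally far along at the transition state of the trifluoromethyl member, and at the transition state of the formyl member, H7-C7 and H7-O1 are about equally far along. Next comes the sulfur end, C2-S3, along with the overall progress of the three bonds. The two members are about the same in the mean share of their change in bond order that the three forming and breaking bonds have made, the share of its change in bond order that H7-O1 has made, the share of its change in bond order that H7-C7 has made, the share of its change in bond order that C2-S3 has made and the synchronicity, all at the transition state. On the place of the saddle point along the path, the transition state is central in both members.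

Then there is the end of the step, with alkene and sulfur product apart: the reaction energy in electronic energy between the separate, relaxed molecules of the two sides at ωB97M-V/def2-TZVP//B3LYP-D3(BJ)/def2-SVP in the gas phase for the trifluoromethyl member, 18.0 kcal/mol, and that for the formyl member, 18.5 kcal/mol, are about the same. One last look goes to the method that supplied the geometries, where the barrier in electronic energy above the reactant at its lowest located minimum at B3LYP-D3(BJ)/def2-SVP in the gas phase for the trifluoromethyl member, 22.6 kcal/mol, is lower than that for the formyl member, 25.4 kcal/mol.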